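I begin with what the forecaster had. It saw the structures and which bonds change. It saw no number of the calculation. I write the step down: `c1cc2c(cc1)cc(cn2)[C:8](c1nc2c(c(O)n1)cccc2)=[CH2:1].[N:2]([CH2:5])(C)C>>n1c(c2ccccc2nc1[C:8]([CH2:1][CH2:5][N:2](C)C)c1cnc2c(cccc2)c1)O`.

I read it off the drawing. C1 is the methylene end of the double bond to C8. C8 carries two ring systems, and one of them bears the hydroxy group. C5 is the radical carbon, bonded to N2, and N2 carries two methyl groups. One bond forms: C1-C5. In the product C1-C8 is a single bond, and C8 is the radical centre. As drawn, the step is an addition of a carbon radical to the unsubstituted end of a vinyl arene.

Now the forecaster's reasoning, in short. The forecaster thought the nitrogen lone pair raised the energy of the singly occupied orbital at C5. It reasoned that this made the radical strongly nucleophilic. It judged both ring systems on C8 to be electron-poor. That should give the alkene a low-lying acceptor orbital. Partial charge transfer from the radical to the alkene should then favour the addition. The forecaster expected a strongly exothermic step, with the product radical delocalised into both ring systems. Attack at the methylene end should meet little resistance. Some bending at C1 and C5 would remain to be paid for. The forecaster pictured an early transition state with a long forming bond. It argued that contacts between the associated partners would have to reorganise in part, so that the barrier would not vanish.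

I turn to the calculation and fix the terms: barriers count from the two partners' complex, in gas-phase electronic energy. OrbMol v2 (a neural network potential) provided the structures and energies.

I take the geometry before the energy. I lay out the old double bond in three pictures: a C1-C8 distance of 1.33 Å at the reactant end, a C1-C8 distance of 1.35 Å at the transition state, a C1-C8 distance of 1.50 Å at the product end of the path. Now the carbon-nitrogen bond of the radical, in the same three pictures: an N2-C5 distance of 1.38 Å at the reactant end of the path, an N2-C5 distance of 1.36 Å in the transition state, an N2-C5 distance of 1.45 Å at the path's end.

Now the new bond. The product holds a C1-C5 distance of 1.55 Å at the end of the path. The saddle point holds a C1-C5 distance of 2.50 Å at the saddle. The guess of 2.40 Å for C1-C5 ended up 0.10 Å too short.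

I go to the energies. For the step as a whole I write down a reaction energy of -28.2 kcal/mol, between the two end minima. How high is the step? The calculation finds a barrier of 1.1 kcal/mol. The blind forecast of 5.0 kcal/mol for the barrier came out 3.9 kcal/mol too high. The barrier starts from a single arrangement and conformer of the partners, and a lower one is not ruled out. The potential mimics ωB97M-V in def2-TZVPD.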